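Look at `[H]/[N:7]=[C:8](/N)[CH2:2][CH2:6][NH2:4]` with the forecaster's eyes. The forecaster pictured six atoms closing into a cycle, with H4 passing from the amino nitrogen N4 to the imine nitrogen N7 of the amidine. You can read the rest off the drawing. N4-H4 breaks and N7-H4 forms. C2-C6 breaks, and the chain falls apart into `[CH2:2]=[C:8](N)[NH2:7]` and `[CH2:6]=[NH:4]`. C6-N4 rises to a double bond, C2-C8 rises to a double bond, and C8-N7 drops to a single bond.

How high would such a step lie? The forecaster reasoned that a strong carbon-carbon bond would have to be given up at the saddle point while the payback from the new double bonds would come only afterwards. On the other side, the forecaster thought that a hydrogen on nitrogen should be easier to pull away than one on carbon, and that N7 should be a willing, basic taker. The forecaster argued that the diamino alkene would be the poorer tautomer of the amidine, which it thought would push the cost up. Its guessed barrier came from weighing these three thoughts.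

And the geometry? The forecaster pictured C2-C6 as stretched beyond an ordinary single bond but not yet severed. The hydrogen was expected to sit roughly midway between the two nitrogens. To the forecaster the hydrogen in flight would look symmetric, so it guessed a central transition state.

Now to the calculation, starting with the hydrogen. It gives N7-H4 at 1.23 Å at the transition state, set against N7-H4 at 1.03 Å at the product end of the path. On this distance, the blind forecast of 1.30 Å for N7-H4 at the transition state was 0.07 Å too long, which counts as a hit. Where is the hydrogen relative to its old partner? Here N7-H4 at the transition state, 1.23 Å, is shorter than N4-H4, 1.39 Å. Next the carbon-carbon bond: the calculation gives C2-C6 at 1.55 Å at the reactant end of the path and C2-C6 at 2.13 Å at the transition state. On this distance, the forecast of 2.10 Å for C2-C6 was 0.03 Å too short, which counts as a hit.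

You now need an energy, and a convention for it: the level is ωB97M-V/def2-TZVP//B3LYP-D3(BJ)/def2-SVP in the gas phase and the energies are given in electronic energy, unless something else is named; a barrier is counted from the minimum at the reactant end of the path. The calculation gives a barrier in electronic energy above the minimum at the reactant end of the path at ωB97M-V/def2-TZVP//B3LYP-D3(BJ)/def2-SVP in the gas phase that comes to 50.1 kcal/mol. On the height, the blind forecast of 46.0 kcal/mol for the barrier in electronic energy above the minimum at the reactant end of the path at ωB97M-V/def2-TZVP//B3LYP-D3(BJ)/def2-SVP in the gas phase was 4.1 kcal/mol too low.

How far along are the bonds at the top? A word on terms: by bond order is meant the Wiberg bond order in the IAO basis, by charge the IAO charge, at B3LYP-D3(BJ)/def2-SVP. For the hydrogen transfer, N4-H4 has made 62% of its change in bond order at the transition state, and N7-H4 has made 60% of its change in bond order. For the chain, C2-C6 has made 55% of its change in bond order. Over the set, the three forming and breaking bonds have made 59% of their change in bond order on average, and the calculation also gives a synchronicity of 0.97 at the transition state. On the position of the saddle point, the blind forecast that the transition state would be central holds: this is a central transition state.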